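Start with what the forecaster could see. It had the two drawn molecules, the list of bonds that change, and the question. It had no energy, no length and no bond order from any calculation. You are in the same seat for the next few minutes, so look at the drawing: `CC(=O)[C:5]#[N+:8][O-:4].C/[CH:3]=[CH:2]/[N+](=O)[O-]>>CC(=O)[C:5]1=[N:8][O:4][C@H:3](C)[C@H:2]1[N+](=O)[O-]`.

Who is who? Partner A is `CC(=O)[C:5]#[N+:8][O-:4]`, which bears O4, C5 and N8, and partner B is `C/[CH:3]=[CH:2]/[N+](=O)[O-]`, which bears C2 and C3. In partner A the three labelled atoms stand in a row, C5 then N8 then O4, and an acetyl group sits on C5. In partner B the nitro group sits on C2 and a methyl group on C3. What has to happen? C5-C2 forms and O4-C3 forms, and the product as drawn holds a ring of five atoms.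

Now the forecaster's reasoning, in short. The forecaster reasoned that the acetyl group and the nitro group both pull electrons out of their molecules. It reasoned that two such partners pair less well than a matched pair, so the barrier should sit somewhat above that for a plain alkene. The forecaster thought that the three-atom partner stays reactive all the same, so the barrier was expected to remain moderate.

What about the two new bonds? The forecaster argued that the nitro group makes C2 the better landing site for the carbon end of partner A, so C5-C2 should be the shorter contact at the saddle point. It reasoned that C3, with its methyl group, would be harder for O4 to reach, so O4-C3 was expected to be clearly longer.

And where on the path should the saddle point lie? The forecaster reasoned that two sigma bonds are bought for one pi bond and part of the bonding in partner A, so the step should release much energy. The forecaster concluded that the transition state should therefore look like the starting molecules, with long contacts.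

Now turn to the optimised geometry, where the reacting atoms form a ring of five atoms. Take the carbon-carbon contact: the saddle point has C5-C2 at 2.23 Å at the transition state. The forecast of 2.15 Å for C5-C2 is 0.08 Å shorter than the calculated value and counts as a hit. And the oxygen end? There the structure shows O4-C3 at 2.20 Å. On that distance, the forecast of 2.45 Å for O4-C3 is 0.25 Å longer than the calculated value.

How far have these bonds come? You need a convention before you can ask: charges are IAO charges and bond orders are Wiberg bond orders in the IAO basis, at B3LYP-D3(BJ)/def2-SVP. With that settled, C5-C2 stands at 30% of its change in bond order at the transition state, and O4-C3 stands at 29% of its change in bond order. The same analysis assigns a synchronicity of 0.98 at the transition state. As to the place of the saddle point on the path, the blind forecast that the transition state would be early holds: the saddle point is early.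

Now the energies, and again a convention comes in front: what follows is electronic energy at ωB97M-V/def2-TZVP on geometries from B3LYP-D3(BJ)/def2-SVP in the gas phase wherever nothing else is named, with each barrier counted from the separated molecules. What does bending each molecule cost? At the level of the geometries, the 18.7 kcal/mol of electronic energy to distort partner A, the 6.2 kcal/mol of electronic energy to distort partner B and the electronic interaction energy of -18.7 kcal/mol between them add up to the barrier of 6.2 kcal/mol in electronic energy above the separated molecules at B3LYP-D3(BJ)/def2-SVP in the gas phase. The ring itself comes out with a -52.1 kcal/mol reaction energy in electronic energy between the separate, relaxed molecules of the two sides at ωB97M-V/def2-TZVP//B3LYP-D3(BJ)/def2-SVP in the gas phase. How high is the climb, then? The calculation finds an 11.4 kcal/mol barrier in electronic energy above the separated molecules at ωB97M-V/def2-TZVP//B3LYP-D3(BJ)/def2-SVP in the gas phase. The blind forecast of 13.0 kcal/mol for the barrier in electronic energy above the separated molecules at ωB97M-V/def2-TZVP//B3LYP-D3(BJ)/def2-SVP in the gas phase lies 1.6 kcal/mol over the calculated value and counts as a hit.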